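Start with what sits on the reacting atoms in `C=[CH:7][NH:6]C.[H]/[N:1]=[CH:2]\C(=C)C>>C=C(C)[CH:2]([NH:1][CH:7]=C)[NH:6]C`. N6 carries a methyl group and one hydrogen, and it is joined to C7, which bears a methylene end. In the other molecule, N1 has one hydrogen and a double bond to C2. C2 carries one hydrogen and a carbon that bears a methyl group and a methylene end of its own.

Now compare the two sides as drawn. N6-C2 forms and N1-C7 forms. N6-C7 breaks, and C2-N1 drops to a single bond. In the product, C2 holds both nitrogens, and the vinyl group sits on N1. The methyl group, the hydrogens on the two nitrogens and both carbon-carbon double bonds appear on the product side as they do on the reactant side.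

At the saddle point, the reacting atoms N1, C2, N6 and C7 form a ring of four atoms. This saddle point and the minima on both sides were optimised at B3LYP-D3(BJ)/def2-SVP in the gas phase. Each of the other levels is a single point on those geometries. How high is the barrier to this exchange of partners on nitrogen and carbon? What does each other level give for the same structures, and how far does each number lie from that of the geometry's own level?

To begin with the convention, unless something else is named, an energy here is an electronic energy at B3LYP-D3(BJ)/def2-SVP in the gas phase, and a barrier is counted from the separated molecules. For this step, the calculation arrives at a barrier in electronic energy above the separated molecules at B3LYP-D3(BJ)/def2-SVP in the gas phase that comes to 53.7 kcal/mol. The first single point yields a barrier in electronic energy above the separated molecules at B3LYP/def2-SVP//B3LYP-D3(BJ)/def2-SVP in the gas phase that comes to 60.3 kcal/mol. The second brings a barrier in electronic energy above the separated molecules at M06-2X/def2-TZVP//B3LYP-D3(BJ)/def2-SVP in the gas phase that comes to 54.3 kcal/mol. The third brings a barrier in electronic energy above the separated molecules at ωB97M-V/def2-TZVP//B3LYP-D3(BJ)/def2-SVP in the gas phase that comes to 53.6 kcal/mol.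

Now set each of these beside the number from the geometry's own level. Taking the levels in the same order, in electronic energy in the gas phase, the change from B3LYP-D3(BJ)/def2-SVP to B3LYP/def2-SVP//B3LYP-D3(BJ)/def2-SVP raises the barrier, counted from the separated molecules, by 6.6 kcal/mol. Next, in electronic energy in the gas phase, the change from B3LYP-D3(BJ)/def2-SVP to M06-2X/def2-TZVP//B3LYP-D3(BJ)/def2-SVP moves the barrier, counted from the separated molecules, by 0.6 kcal/mol, which counts as about the same. Finally, in electronic energy in the gas phase, the change from B3LYP-D3(BJ)/def2-SVP to ωB97M-V/def2-TZVP//B3LYP-D3(BJ)/def2-SVP moves the barrier, counted from the separated molecules, by 0.1 kcal/mol, which counts as about the same.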